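`Fc1ccc([C:2]#[N+:6][CH2-:7])cc1.COCC[C:4]#[CH:1]>>COCC[C:4]1=[CH:1][CH2:7][N:6]=[C:2]1c1ccc(F)cc1`

`Fc1ccc([C:2]#[N+:6][CH2-:7])cc1.c1cc(C[C:4]#[CH:1])co1>>Fc1ccc([C:2]2=[N:6][CH2:7][CH:1]=[C:4]2Cc2ccoc2)cc1`

The two reactions shown share their class: either one, taken from left to right as drawn, is a 1,3-dipolar cycloaddition of a nitrile ylide to an alkyne.

The single change between the two structures is one group on the side chain of the alkyne: the methoxymethyl member carries a methoxymethyl group where the 3-furyl member carries a 3-furyl group. On the left-hand side of each reaction stand two molecules. One is the nitrile ylide, the same in both members: a fluorophenyl ring stands on C2, N6 carries the formal positive charge, and the methylene end C7 carries the formal negative charge. The other is a terminal alkyne, with a hydrogen on C1 and a methylene carbon on C4. On the right-hand side of each reaction stands one molecule, built on a five-membered ring of C2, C4, C1, C7 and N6, with no formal charges. Two bonds are new on that side: C2-C4 forms and C7-C1 forms. No bond of the left-hand side is gone altogether. The triple bond C4-C1 appears as a double bond in the ring, and the carbon-nitrogen triple bond of the ylide appears as the ring's carbon-nitrogen double bond. The varied group is attached to the methylene carbon on both sides: it stands on no atom whose bonds change and next to none, but further off, with the methylene carbon between it and C4.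

Reactants and products keep their gas-phase structures, and the solvent model is applied to these in a single-point calculation; one definition serves both members: right-hand side less left-hand side, taken between the separate, relaxed molecules of the two sides; the reaction energies compared are electronic ones, from the single level B3LYP-D3(BJ)/def2-SVP; lower means further towards the negative; at 1.0 kcal/mol or less apart, two reaction energies are too close to call.

Taken in the gas phase, the reaction energy is -90.5 kcal/mol in the methoxymethyl member's case and -92.2 kcal/mol in the 3-furyl member's; the 3-furyl member's reaction energy is the lower of the two, by 1.7 kcal/mol.

The reaction energies in a conductor-like polarizable continuum model of acetonitrile are -89.9 kcal/mol (the methoxymethyl member) and -91.2 kcal/mol (the 3-furyl member); the 3-furyl member's reaction energy is the lower of the two, by 1.3 kcal/mol.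

Subtracting the methoxymethyl member's reaction energy from the 3-furyl member's gives the energy of a formal exchange: the 3-furyl member's reaction forwards, the methoxymethyl member's backwards.

The methoxymethyl member's reaction energy shifts by +0.6 kcal/mol between the gas phase and the conductor-like model of acetonitrile; the 3-furyl member's shifts by +1.0 kcal/mol; that takes the difference from -1.7 kcal/mol to -1.3 kcal/mol: a change of 0.4 kcal/mol.

From 187 reactions of this class 175 pairs were formed and counted: one reaction energy shifts by 1.0 kcal/mol and a pair's difference by 0.3 kcal/mol (median sizes); in eight pairs out of ten the difference changes by 0.6 kcal/mol at most; a lower member can be named in the gas phase in 99 pairs: in the conductor-like model of acetonitrile the same member is lower in 87, the other in none, and the call is too close in 12; this pair is part of that count.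

Given a further pair from this class, take the difference as it stands in the gas phase and use that value in the conductor-like model of acetonitrile: eight pairs out of ten stay within 0.6 kcal/mol; of the 99 ranked pairs the ranking survives in 87; for a single reaction energy the median shift is 1.0 kcal/mol, two times the difference's 0.3 kcal/mol or more; the accuracy of the continuum model is not what these counts test.

In this pair the difference changes by 0.4 kcal/mol, within the rule's 0.6 kcal/mol; the ranking is the same both times: the 3-furyl member lies lower in the gas phase and in the conductor-like model of acetonitrile.

How often such an estimate holds was counted on some computed cases of the class; for further cases it may hold less often.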